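Notes on one allyl vinyl ether, kept for later.

Start at the reactant end of the path, where every bond still stands as drawn: `c1cc(/[CH:5]=[CH:1]/[CH2:6][O:7][CH:9]=[CH2:8])ccn1`. The other end of the path is `c1cc([C@H:5]([CH2:8][CH:9]=[O:7])[CH:1]=[CH2:6])ccn1`. The step drawn here, read from left to right, is a Claisen-type [3,3]-sigmatropic rearrangement of an allyl vinyl or allyl aryl ether, sulfide or amine.

Walk through the reactant from the ring outward. A pyridine ring, six atoms with one nitrogen among them, carries a side chain at the carbon opposite that nitrogen. That ring carbon is bonded to C5. C5 bears one hydrogen and is double-bonded to C1, and this double bond is drawn trans. C1 bears one hydrogen and is bonded to C6, a methylene carbon. C6 is bonded to the ether oxygen O7. On its other side O7 is bonded to C9, which bears one hydrogen and is double-bonded to C8, a terminal methylene carbon. So C5, C1, C6, O7, C9 and C8 run as one open chain, with the allyl part on one side of O7 and the vinyl part on the other.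

Now the product. C5 holds four different groups: its hydrogen, the pyridine ring, C1 and C8. It is a stereocentre, drawn with a defined configuration. C1 and C6 make up a vinyl group with C6 as its terminal methylene. C8 is a methylene carbon linking C5 to C9, and C9 with O7 is an aldehyde group.

Between the two ends, C8-C5 forms and O7-C6 breaks. C9-O7 rises to a double bond, and C6-C1 rises to a double bond. C8-C9 drops to a single bond, and C1-C5 drops to a single bond. Every hydrogen stays on its carbon.

What does this step bear at the reacting atoms? The pyridine ring sits directly on C5, one of the two atoms of the new bond, and it is the one substituent on the six-atom chain. C1 is the direct neighbour of that substituted carbon. C6 and C8 carry hydrogens alone, as does C9 beside the oxygen. At the saddle point the reacting atoms C5, C1, C6, O7, C9 and C8 form a ring of six atoms, in a boat shape.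

How far a bond has come means the share that it has made of its change in Wiberg bond order between the path's two ends; energies are electronic, at B3LYP-D3(BJ)/def2-SVP, in the gas phase, counted from the minimum at the reactant end of the path. This step's barrier is 30.9 kcal/mol and its reaction energy -11.1 kcal/mol. The saddle point has C8-C5 at 2.45 Å (bond order 0.27) and O7-C6 at 2.04 Å (bond order 0.34). The 2,117 steps of its class, computed alike, have a median of 44% for how far the two forming and breaking bonds have come at the saddle point, and eight of ten lie between 37% and 54%; here it is 46% on the mean: this step lies inside that span. Of these steps the half with a reaction energy of -16.3 kcal/mol or under has its saddle points at a median of 41%, the other half at 46%: in this class the bonds have come less far at the saddle points of the more downhill steps; this step is of the less downhill half. Three classes computed alike, in the order of their median reaction energies, each with that median and with the median of how far the bonds have come at its saddle points: 273 steps of the kind a 1,3-dipolar cycloaddition of a nitrile imine to an alkene: -56.0 kcal/mol, 23%; this step's own class, 2,117 steps: -16.3 kcal/mol, 44%; 408 steps of the kind a cheletropic loss of sulfur dioxide from a 3-sulfolene to a diene: +1.1 kcal/mol, 54%. In this step's class the bonds have come within 10 points of the class's median in eight of ten or more of the steps: so much to allow for on a next step of the class; less far the more downhill that next step is. At the more reliable ωB97M-V/def2-TZVP the median reaction energy for the cheletropic loss of sulfur dioxide from a 3-sulfolene to a diene would be about +14 kcal/mol in place of +1.1 kcal/mol.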